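`C/[N:3]=[C:5](\c1ccccc1Cl)[O:1][C:2](C)=O`

Let us start with what stands around the reacting atoms. N3 carries a methyl group and a double bond to C5. C5 also bears O1 and an aryl ring with a chlorine ortho to the point of attachment. O1 in turn carries an acetyl group, whose carbonyl carbon is C2, so N3 and C2 are both attached to the chain through which the acetyl group can travel. On the board the step looks like this: `C/[N:3]=[C:5](\c1ccccc1Cl)[O:1][C:2](C)=O>>C[N:3]([C:5](c1ccccc1Cl)=[O:1])[C:2](C)=O`. The step drawn here, read from left to right, is a Mumm rearrangement.

Reading across the arrow, N3-C2 forms and O1-C2 breaks. C5-O1 rises to a double bond and C5-N3 drops to a single bond. The acetyl group has moved from oxygen to nitrogen, and the methyl group and the aryl ring stay where they were.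

How high is the saddle point on the way there? And how far does that one number move when we change the kind of energy, the level or the medium? We fix our convention now: the level is ωB97M-V/def2-TZVP//B3LYP-D3(BJ)/def2-SVP in the gas phase and the energies are given in electronic energy, unless something else is named; a barrier is counted from the reactant at its lowest located minimum. On that footing the calculation has a barrier of 20.2 kcal/mol in electronic energy above the reactant at its lowest located minimum at ωB97M-V/def2-TZVP//B3LYP-D3(BJ)/def2-SVP in the gas phase.

Now we walk through the kinds of energy. Including zero-point energy, we arrive at a barrier of 19.6 kcal/mol in electronic energy with zero-point energy above the reactant at its lowest located minimum at ωB97M-V/def2-TZVP//B3LYP-D3(BJ)/def2-SVP in the gas phase. The enthalpy of activation is the enthalpy of the saddle point minus that of the reactant, with zero-point and thermal energy included in both. For this step we find a barrier of 19.2 kcal/mol in enthalpy above the reactant at its lowest located minimum at ωB97M-V/def2-TZVP//B3LYP-D3(BJ)/def2-SVP in the gas phase. Free energy comes next, and we write down a barrier of 20.6 kcal/mol in free energy (harmonic, 1 atm) above the reactant at its lowest located minimum at ωB97M-V/def2-TZVP//B3LYP-D3(BJ)/def2-SVP in the gas phase. The other standard state gives a barrier of 20.6 kcal/mol in free energy (harmonic, 1 M) above the reactant at its lowest located minimum at ωB97M-V/def2-TZVP//B3LYP-D3(BJ)/def2-SVP in the gas phase. Treating the low modes after Grimme, we have a barrier of 20.2 kcal/mol in free energy (low modes after Grimme, 1 atm) above the reactant at its lowest located minimum at ωB97M-V/def2-TZVP//B3LYP-D3(BJ)/def2-SVP in the gas phase. Its partner on the other standard state is a barrier of 20.2 kcal/mol in free energy (low modes after Grimme, 1 M) above the reactant at its lowest located minimum at ωB97M-V/def2-TZVP//B3LYP-D3(BJ)/def2-SVP in the gas phase.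

Next we keep the structures and change the method. On the geometries optimised at B3LYP-D3(BJ)/def2-SVP, the saddle point's and those of the minima on both sides, the barrier in electronic energy above the reactant at its lowest located minimum in the gas phase comes to 18.1 kcal/mol at B3LYP-D3(BJ)/def2-SVP, 18.2 kcal/mol at B3LYP-D3(BJ)/def2-TZVP, 20.2 kcal/mol at ωB97X-D/def2-SVP and 20.2 kcal/mol at ωB97M-V/def2-TZVP. Let us take each of the other levels against the one that gave the geometries. Set against B3LYP-D3(BJ)/def2-SVP, B3LYP-D3(BJ)/def2-TZVP//B3LYP-D3(BJ)/def2-SVP moves the barrier, counted from the reactant at its lowest located minimum, by 0.1 kcal/mol, which counts as about the same, both in electronic energy in the gas phase. Set against B3LYP-D3(BJ)/def2-SVP, ωB97X-D/def2-SVP//B3LYP-D3(BJ)/def2-SVP raises the barrier, counted from the reactant at its lowest located minimum, by 2.1 kcal/mol, both in electronic energy in the gas phase.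

Last comes the medium, with two continuum models for each of two solvents. For the first solvent, going from the gas phase to a conductor-like polarizable continuum model of acetonitrile at B3LYP-D3(BJ)/def2-SVP, in electronic energy, moves the barrier, counted from the reactant at its lowest located minimum, by 0.7 kcal/mol, which counts as about the same, and going from the gas phase to the SMD (solvation model based on density) continuum model of acetonitrile at B3LYP-D3(BJ)/def2-SVP, in electronic energy, lowers the barrier, counted from the reactant at its lowest located minimum, by 1.3 kcal/mol. For the second solvent, going from the gas phase to a conductor-like polarizable continuum model of toluene at B3LYP-D3(BJ)/def2-SVP, in electronic energy, moves the barrier, counted from the reactant at its lowest located minimum, by 0.4 kcal/mol, which counts as about the same, and going from the gas phase to the SMD (solvation model based on density) continuum model of toluene at B3LYP-D3(BJ)/def2-SVP, in electronic energy, lowers the barrier, counted from the reactant at its lowest located minimum, by 1.6 kcal/mol.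

Where does the step lead? The path ends with a reaction energy in electronic energy between the minima at the two ends of the path at ωB97M-V/def2-TZVP//B3LYP-D3(BJ)/def2-SVP in the gas phase that comes to -17.8 kcal/mol. Beside it stands a reaction energy in electronic energy between the minima at the two ends of the path at B3LYP-D3(BJ)/def2-SVP in the gas phase that comes to -19.7 kcal/mol.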